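At the reactant end of the path, before any bond has started to change, stands the ketone `C[Si:2](C)(C)[CH2:1][C:9](C1CC1)=[O:4]`; the other end of the path is the silyl enol ether `C[Si:2](C)(C)[O:4][C:9](C1CC1)=[CH2:1]`. The step drawn here, read from left to right, is a 1,3-shift of a silyl group from carbon to oxygen.

In the ketone the reacting atoms form the chain Si2, C1, C9, O4. Si2 is the silicon of a trimethylsilyl group: it carries three methyl groups, and its fourth bond goes to C1. C1 is a methylene carbon with two hydrogens, placed between Si2 and the carbonyl carbon C9. C9 carries O4 by a double bond, C1 by a single bond, and a cyclopropyl group as its third substituent. O4 is a carbonyl oxygen, bonded to C9 alone. The cyclopropyl group is a ring of three carbons, drawn intact on both sides of the arrow. Both structures are neutral molecules.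

Across the arrow the trimethylsilyl group travels from C1 to O4. C1 and O4 are both bonded to C9, so the group moves between two atoms that share one neighbour. Si2-O4 forms and Si2-C1 breaks: these are the one new bond and the one bond lost in the step. The two remaining changes lie in the carbon-oxygen part of the chain: C1-C9 rises to a double bond, and C9-O4 drops to a single bond.

The product then reads as follows. O4 is an ether oxygen standing between Si2 and C9, and it bears the trimethylsilyl group with its three methyl groups. C1 is a methylene end with the same two hydrogens, now doubly bonded to C9. C9 has the same three neighbours on both sides of the arrow: C1, O4 and the cyclopropyl group. The trimethylsilyl group is the one group that moves, and the two hydrogens on C1 stay in place. All four changes of bonding lie among the atoms Si2, C1, C9 and O4; the methyl groups and the cyclopropyl group carry the same bonds in both structures.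

Energies are electronic, at B3LYP-D3(BJ)/def2-SVP in the gas phase, counted from the minimum at the reactant end of the path; how far a bond has come means the share made of its change in Wiberg bond order between the path's two ends. 34.1 kcal/mol up to the saddle point, -5.8 kcal/mol from end to end of the path. The saddle point has Si2-O4 at 1.97 Å (bond order 0.41) and Si2-C1 at 2.30 Å (bond order 0.36). On the mean the two forming and breaking bonds have come 55% of their way at the saddle point; the 56 steps of its class computed alike show a median of 54%, eight of ten between 52% and 55%: this step lies at the upper edge of that span, within a point of its end. Up to a reaction energy of -7.7 kcal/mol, their median, these steps make up the more downhill half, with saddle points at a median of 54%; the other half at 54%: within a point of each other: in this class the two halves do not part; this step is of the less downhill half. Three classes, computed alike and ordered by their median reaction energies, each with that median and, behind it, the median of how far the bonds have come at its saddle points: 208 steps of the kind a retro-Diels-Alder loss of dinitrogen from the bicyclic adduct of an azine and an alkene: -35.3 kcal/mol, 39%; this step's own class, 56 steps: -7.7 kcal/mol, 54%; 485 steps of the kind a cheletropic loss of sulfur dioxide from a 3-sulfolene to a diene: +1.0 kcal/mol, 54%. On a next step of this step's class allow for 2 points to either side of the class's median: eight of ten or more of its steps lie within that. At the more reliable ωB97M-V/def2-TZVP the median reaction energy for the cheletropic loss of sulfur dioxide from a 3-sulfolene to a diene would be about +14 kcal/mol in place of +1.0 kcal/mol.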